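`CC(C)[C:1]1=[C:5](Cl)[CH2:8][O:3][C:7](=O)[CH2:6]1>>CC(C)[C:1]([C:5](Cl)=[CH2:8])=[CH2:6].O=[C:7]=[O:3]`

`O=[C:7]1[CH2:6][C:1](c2cccc(Cl)c2)=[C:5](Cl)[CH2:8][O:3]1>>O=[C:7]=[O:3].Clc1cccc([C:1](=[CH2:6])[C:5](Cl)=[CH2:8])c1`

The pair shown is made of two reactions of a single class: from left to right as drawn, a retro-hetero-Diels-Alder loss of carbon dioxide from a 3,6-dihydro-2-pyranone to a diene each time.

Same frame in the two reactions: the left-hand side is one six-membered ring, a cyclic ester, and the right-hand side is two separate molecules. The ring runs C1, C5, C8, O3, C7, C6 and back to C1, with a C1-C5 double bond, a chlorine on C5, methylene carbons at C8 and C6, and a carbonyl oxygen on C7. On the right stand carbon dioxide, built from C7, O3 and the carbonyl oxygen, and an open-chain diene with the carbon chain C6, C1, C5, C8. Two bonds break: C6-C7 and C8-O3. C6-C1 rises to a double bond, C5-C8 rises to a double bond and O3-C7 rises to a double bond, while C1-C5 drops to a single bond.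

The one group that changes stands on C1: an isopropyl group, bonded through its central carbon, in the isopropyl member, and a 3-chlorophenyl group, bonded through a ring carbon, in the 3-chlorophenyl member. On the left-hand side the group sits directly on an atom whose bonds change, next to C6, one end of a breaking bond, and two bonds from C8, an end of the other. On the right-hand side it is on C1 still, the diene carbon between the C6-C1 double bond and the C1-C5 single bond. The chlorine of the 3-chlorophenyl group lies further off, on the benzene ring, meta to the carbon bonded to C1.

The four reaction energies are electronic energies, computed for the gas phase; a reaction energy is, for both members, the difference between the separate, relaxed molecules of the two sides, left-hand side subtracted from right-hand side; which member has the lower, that is the more negative, reaction energy is said only for differences above 1.0 kcal/mol; the same structures, those optimised at B3LYP-D3(BJ)/def2-SVP, are used at both levels.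

At M06-2X/def2-TZVP the isopropyl member shows a reaction energy of 3.3 kcal/mol, the 3-chlorophenyl member one of 1.3 kcal/mol; the difference comes to 2.0 kcal/mol, and the lower value belongs to the 3-chlorophenyl member.

At ωB97M-V/def2-TZVP the reaction energy of the isopropyl member is 3.4 kcal/mol and that of the 3-chlorophenyl member 1.2 kcal/mol: the 3-chlorophenyl member is lower in reaction energy by 2.2 kcal/mol.

The 3-chlorophenyl member's reaction energy less the isopropyl member's equals the energy of an exchange on paper, in which the 3-chlorophenyl member's reaction runs forwards and the isopropyl member's backwards.

Putting ωB97M-V/def2-TZVP in place of M06-2X/def2-TZVP shifts the isopropyl member's reaction energy by +0.1 kcal/mol and the 3-chlorophenyl member's by -0.1 kcal/mol; with its sign, the difference is -2.0 kcal/mol before and -2.2 kcal/mol after the change, 0.2 kcal/mol apart.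

The count for this class covers 387 pairs built from 306 reactions: signs aside, the median is 0.3 kcal/mol for a reaction energy's shift and 0.3 kcal/mol for a difference's change, and 0.6 kcal/mol bounds the change in eight pairs out of ten; of 272 pairs with a lower member at M06-2X/def2-TZVP, that member is still the lower at ωB97M-V/def2-TZVP in 255, the other one in none, and the call is too close in 17; this pair was itself counted.

Given a further pair from this class, carry the difference at M06-2X/def2-TZVP over unchanged; eight times out of ten the difference at ωB97M-V/def2-TZVP lies within 0.6 kcal/mol of that; the ranking is kept in 255 of 272 ranked pairs; for a single reaction energy the median shift, 0.3 kcal/mol, is not above the 0.3 kcal/mol by which a difference changes; whether either level is right in itself, these counts do not say.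

This pair: a change of 0.2 kcal/mol in the difference, within the 0.6 kcal/mol that covers eight pairs in ten; the 3-chlorophenyl member stays the lower member, at M06-2X/def2-TZVP and at ωB97M-V/def2-TZVP.

How often such an estimate holds was counted on some computed cases of the class; for further cases it may hold less often.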